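`C[C@@:8]1(c2c(F)c(F)c(F)c(F)c2F)[CH:2]=[CH:5][O:3]1>>C/[C:8](c1c(F)c(F)c(F)c(F)c1F)=[CH:2]/[CH:5]=[O:3]`

`C[C@:8]1(c2ccc(F)cc2)[CH:2]=[CH:5][O:3]1>>C/[C:8](c1ccc(F)cc1)=[CH:2]/[CH:5]=[O:3]`

Each of the two reactions drawn here, read from left to right, is a four-electron ring opening of a 2H-oxete.

Both starting molecules contain a four-membered ring made of one oxygen and three carbons, with one carbon-carbon double bond in the ring. In each of them the ring runs C8, C2, C5, O3 and back to C8: C2 and C5 carry the ring double bond and bear one hydrogen each, while O3 links C5 to C8. C8 is the saturated ring carbon and carries two substituents outside the ring, a methyl group and an aryl group. The drawn change is common to both members. The O3-C8 bond breaks, and no new bond forms between atoms that were apart, so the ring opens into a chain. Along that chain C2-C8 rises to a double bond, C5-C2 drops to a single bond and O3-C5 rises to a double bond. The one group that differs is the aryl group on C8: the pentafluorophenyl member has a phenyl ring with fluorine on all five free ring positions, and the 4-fluorophenyl member has a phenyl ring with a single fluorine opposite the point of attachment. This group sits directly on an atom of the breaking bond. The products are open-chain conjugated aldehydes, with C5 as the aldehyde carbon and O3 as its oxygen, and with C8 holding the methyl group and the aryl group of its member.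

The numbers compared are electronic energies in the gas phase; a gap is called only where it is larger than 1.0 kcal/mol; no structure is optimised anew for either level: the geometries are those of B3LYP-D3(BJ)/def2-SVP; the zero of both barriers is the reactant at its lowest located minimum.

At M06-2X/def2-TZVP the barrier is 31.1 kcal/mol for the pentafluorophenyl member and 28.6 kcal/mol for the 4-fluorophenyl member; the 4-fluorophenyl member's is the lower by 2.5 kcal/mol.

At ωB97M-V/def2-TZVP one finds a barrier of 28.4 kcal/mol for the pentafluorophenyl member and of 25.8 kcal/mol for the 4-fluorophenyl member; the gap is 2.6 kcal/mol, and the lower barrier is the 4-fluorophenyl member's.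

Going from M06-2X/def2-TZVP to ωB97M-V/def2-TZVP, the barrier of the pentafluorophenyl member moves by -2.7 kcal/mol, that of the 4-fluorophenyl member by -2.8 kcal/mol; the 4-fluorophenyl member's barrier less the pentafluorophenyl member's makes a gap of -2.5 kcal/mol before the change and of -2.6 kcal/mol after, a move of 0.1 kcal/mol.

With 368 pairs of 264 reactions of this class counted, the median size of a barrier's move is 2.6 kcal/mol, that of a gap's move 0.2 kcal/mol; 0.4 kcal/mol or less holds for eight of ten gaps; the order that is called at M06-2X/def2-TZVP, in 296 pairs, stands at ωB97M-V/def2-TZVP in 288, is turned round in none and is too close to call in 8; the count holds this pair too.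

When a further pair of the class is taken up, what the gap is at M06-2X/def2-TZVP serves as the estimate at ωB97M-V/def2-TZVP, and 0.4 kcal/mol is what eight of ten keep within; the barriers themselves move at least twice as far: 2.6 kcal/mol in the median against 0.2 kcal/mol; the 0.4 kcal/mol comes from the spread of the gaps' moves and holds nothing of the error of either level.

This pair's own move of the gap, 0.1 kcal/mol, lies within the 0.4 kcal/mol of eight in ten; the order of the two holds, with the 4-fluorophenyl member the lower at M06-2X/def2-TZVP as at ωB97M-V/def2-TZVP.

How often such an estimate holds was counted on some computed cases of the class; for further cases it may hold less often.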